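`COC(=O)[C:6]#[N+:1][N-:2]C.COC(=O)[C:4]#[N:8]`

Two bonds have to be made, C6-N8 and N2-C4, in the reaction `COC(=O)[C:6]#[N+:1][N-:2]C.COC(=O)[C:4]#[N:8]>>COC(=O)[c:6]1[n:1][n:2](C)[c:4](C(=O)OC)[n:8]1`. As drawn, from left to right, this step is a 1,3-dipolar cycloaddition of a nitrile imine to a cyano group. The nitrile imine `C[N-:2][N+:1]#[C:6]C(=O)OC` is an open chain of C6, N1 and N2: C6 is triple-bonded to N1, N1 carries the formal positive charge, and N2, singly bonded to N1, carries the formal negative charge. C6 bears a methyl ester group, and N2 bears a methyl group. The cyano partner `COC(=O)[C:4]#[N:8]` has C4 triple-bonded to N8, and C4 bears a methyl ester group of its own. The new bond C6-N8 joins the carbon end of the nitrile imine to the cyano nitrogen, and the new bond N2-C4 joins its methylated nitrogen end to the cyano carbon. No bond breaks as drawn: C6-N1 and N8-C4, each a triple bond in the reactants, are double bonds in a Kekulé form of the product. The product `COC(=O)[c:6]1[n:8][c:4](C(=O)OC)[n:2](C)[n:1]1` is a triazole, a five-membered ring running C6, N1, N2, C4, N8, in which neither N1 nor N2 bears a formal charge. All barriers rest on electronic energies from B3LYP-D3(BJ)/def2-SVP; every structure stays as optimised in the gas phase; a solvent model changes the energy alone; the zero of every barrier is the separated molecules. The barrier of this step is 2.0 kcal/mol in the gas phase, 3.1 kcal/mol in a conductor-like polarizable continuum model of toluene: a change of +1.1 kcal/mol. In the class as counted, 48 steps, the barrier shifts by a median of +2.1 kcal/mol, in eight of ten steps by +1.2 kcal/mol to +2.6 kcal/mol; this step is one of the counted; it lies below that span. As for a further step of this class, the class's rule gives that step's barrier in the conductor-like model of toluene as the one in the gas phase plus 2.1 kcal/mol; the margin that goes with the estimate is 0.9 kcal/mol, the span's greatest distance from the median; the margin tells how well the one medium's barrier can stand in for the other's, nothing on the continuum model's accuracy. Worked through for this step, 2.0 kcal/mol plus 2.1 kcal/mol equals 4.1 kcal/mol, and the calculation in the conductor-like model of toluene has 3.1 kcal/mol, so that 1.0 kcal/mol lies between the two, outside the margin; the barrier in the gas phase, left as it is, lies 1.1 kcal/mol from the value computed in the conductor-like model of toluene.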